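`[H]/N=[C:8](\[C:1](C)=[C:2]=[CH:4]C)[CH3:3]`

Two bonds have to break and one has to form. C3-H3 breaks, C8-C1 breaks, and C4-H3 forms. The starting material is `[H]/N=C(/C)C(C)=C=CC`, with labels `[H]/N=[C:8](\[C:1](C)=[C:2]=[CH:4]C)[CH3:3]`. C8 is the imine carbon. It carries the methyl group C3 on one side and the allene carbon C1 on the other. C1 is joined to the central allene carbon C2, and C2 to the outer allene carbon C4. H3 sits on C3 and ends up on C4.

Going round from H3 through C3, C8, C1, C2 and C4 brings us to the carbon that takes the hydrogen, and at the saddle point these reacting atoms form a ring of six. When the hydrogen has moved and C8-C1 is lost, the molecule falls into two parts. One is `[CH2:3]=[C:8]=N`, in which C3-C8 rises to a double bond. The other is the alkyne `C[C:1]#[C:2][CH2:4]C`, in which C4-C2 drops to a single bond and C1 and C2 share the triple bond.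

A carbon-carbon bond is given up here and none is made in return. How high is the climb to the saddle point? What does the number become when the same structures are handed to another level? And how many kilocalories lie between the answers?

A convention is needed ahead of any energy: the level is B3LYP-D3(BJ)/def2-SVP in the gas phase and the energies are given in electronic energy, unless something else is named; a barrier is counted from the minimum at the reactant end of the path.

The saddle point and the minima on both sides were optimised at B3LYP-D3(BJ)/def2-SVP, and the other levels are single points on those structures. For the climb itself, keeping the structures of the saddle point and of the minima on both sides as B3LYP-D3(BJ)/def2-SVP gave them, the barrier in electronic energy above the minimum at the reactant end of the path in the gas phase is 71.3 kcal/mol at B3LYP-D3(BJ)/def2-SVP, 72.0 kcal/mol at B3LYP/def2-SVP and 75.1 kcal/mol at M06-2X/def2-TZVP.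

Next come the differences against the level of the geometries, taken in the same order. For the level without the correction term, in electronic energy in the gas phase, the change from B3LYP-D3(BJ)/def2-SVP to B3LYP/def2-SVP//B3LYP-D3(BJ)/def2-SVP moves the barrier, counted from the minimum at the reactant end of the path, by 0.6 kcal/mol, which counts as about the same. For the remaining level, in electronic energy in the gas phase, the change from B3LYP-D3(BJ)/def2-SVP to M06-2X/def2-TZVP//B3LYP-D3(BJ)/def2-SVP raises the barrier, counted from the minimum at the reactant end of the path, by 3.8 kcal/mol.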